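In `C(C#C)N(c1cccc(c1)CC)Cc1ccc2c(c1)[c:6](nc(C)n2)[O-:7].[CH2:1]([Br:2])C=C>>c1(N(Cc2cc3c(cc2)nc(C)n[c:6]3[O:7][CH2:1]C=C)CC#C)cccc(CC)c1.[Br-:2]` the bond O7-C1 forms and the bond C1-Br2 breaks. O7 carries the formal negative charge of the substrate and is bonded to the ring carbon C6; C1 is the methylene carbon of the allyl bromide, and it holds Br2. In the products O7 is joined to C1, and Br2 stands alone as bromide, with the charge on it. The alkyne and the ethyl group are drawn the same on both sides.

The drawing shows an SN2 attack on an alkyl halide by an aryloxide.

What has to be known about this step? How high is its barrier, in which kind of energy is that height meant, and from what zero is it counted? A height says nothing until its kind and its zero are named.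

For what comes next, the zero is the isolated molecules, with gas-phase electronic energy, if nothing else is said. Structures and energies were computed with the neural network potential OrbMol v2.

The saddle point then stands at a 2.4 kcal/mol barrier, in electronic energy, above the isolated molecules. Is that bare figure enough for a sceptic? It holds no vibrations, so what changes once they enter? In the treatment of low modes after Grimme, each vibration's entropy lies between that of a harmonic oscillator and that of a free rotor, the softer the vibration the closer to the rotor, while zero-point energy and enthalpy stay harmonic. The barrier measured from the separated molecules rises by 13.9 kcal/mol as free energy (298 K and 1 atm, low modes treated after Grimme) is used instead of electronic energy. The saddle point now carries a 16.3 kcal/mol barrier, in free energy, above the separated molecules. A single initial conformer lies behind the barrier.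

One question remains: what happens to the count when the zero moves, and the two partners are taken as held side by side and apart no more? The calculation places the saddle point at a 14.5 kcal/mol barrier, in electronic energy, above the complex of both partners. The electronic barrier is 12.1 kcal/mol higher from the complex of both partners than from the separated molecules. With that same zero, the free-energy count comes to a 15.9 kcal/mol barrier, in free energy, above the partners' complex. The potential mimics ωB97M-V in def2-TZVPD.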